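`C[B:8](C)[O:6][C:1](C1CC1)=[CH2:5].C[CH:3]=[O:7]`

Look at C5-C3, B8-O7 and O6-B8, the bonds that have to be made and broken in this reaction: `C[B:8](C)[O:6][C:1](C1CC1)=[CH2:5].C[CH:3]=[O:7]>>C[B:8](C)[O:7][C@H:3](C)[CH2:5][C:1](C1CC1)=[O:6]`. As drawn, from left to right, this step is an aldol addition of a boron enolate to an aldehyde over a ring of six in which boron passes from the enolate's oxygen to the aldehyde's.

What stands on the left? The enolate `[CH2:5]=[C:1]([O:6][B:8](C)C)C1CC1` has a cyclopropyl group and O6 on C1, and C1 is double-bonded to the methylene end C5. B8 sits on O6 and bears two methyl groups. Its partner is the aldehyde `C[CH:3]=[O:7]`, in which C3 carries a methyl group and a hydrogen and is double-bonded to O7.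

And on the right? You have one molecule, `C[B:8](C)[O:7][C@H:3](C)[CH2:5][C:1](=[O:6])C1CC1`. Which bonds are new? C5-C3 forms, joining the two carbon skeletons, and B8-O7 forms, placing boron with its two methyl groups on O7. Which bond is gone? O6-B8 breaks. What do you see at the old double bonds? C1-O6 rises to a double bond, and the product is a ketone. C5-C1 drops to a single bond, and O7-C3 drops to a single bond as well. C5 is now a methylene group between C1 and C3. C3 carries its methyl group, its hydrogen, O7 and C5, and you find it drawn as a stereocentre.

One set of geometries, optimised at B3LYP-D3(BJ)/def2-SVP, serves both levels; by reaction energy is meant the difference between the separate, relaxed molecules of the two sides; all energies are electronic energies in the gas phase. At B3LYP-D3(BJ)/def2-SVP this step's reaction energy is -33.1 kcal/mol; at B3LYP-D3(BJ)/def2-TZVP it is -27.9 kcal/mol, a shift of +5.2 kcal/mol. Within the class, over 54 counted steps, the median shift is +4.9 kcal/mol and eight of ten fall between +3.9 kcal/mol and +5.6 kcal/mol; this step, one of those counted, lies inside that span. Given a further step of the class, add 4.9 kcal/mol to the value at B3LYP-D3(BJ)/def2-SVP, and the result estimates that step's reaction energy at B3LYP-D3(BJ)/def2-TZVP, with a margin of 1.0 kcal/mol (how far that span reaches from its median); it is the shift's spread that the margin measures: how near either level comes to the true value is another matter. On this step: -33.1 kcal/mol plus 4.9 kcal/mol gives -28.2 kcal/mol, against -27.9 kcal/mol at B3LYP-D3(BJ)/def2-TZVP; the difference, 0.3 kcal/mol, is inside the margin.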